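We write the step on the board and take our time with it: `C=[C:9]([O:5]O)[CH:6]=[O:1]>>C=[C:9]1[O:1][CH:6]1[O:5]O`. The forecaster pictured the two oxygens trading partners between C9 and C6. Let us read the drawing with that thought in mind. On the left, C9 carries the methylene end and O5 of the hydroperoxy group, and C6 is the aldehyde carbon with its double bond to O1. On the right, O5 stands on C6, and O1 bridges C9 and C6 in a three-membered ring. C6-O5 and C9-O1 form, C9-O5 breaks, and C6-O1 drops to a single bond.

The forecaster reasoned that the three-membered ring with its exocyclic methylene would make the step endothermic in electronic energy, and that a late transition state would come with it. It argued that oxygen would be a poor migrating group, since it should have little capacity to spread its bonding over two carbons at once. The hydroperoxy group was thought to be electron withdrawing, which should give no help to positive character developing at C9. The only help should come from the terminal methylene and from the conjugation of the vinyl and formyl units. From all this the forecaster inferred a figure for the barrier and a figure for each of two lengths. The forecaster expected a fairly short C9-O1 that would approach a ring distance. It expected a strongly stretched C9-O5 with O5 roughly midway between C9 and C6.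

Now we turn to the computed path, and we need a convention on the board: unless something else is named, an energy here is an electronic energy at ωB97M-V/def2-TZVP on geometries from B3LYP-D3(BJ)/def2-SVP in the gas phase, and a barrier is counted from the minimum at the reactant end of the path. How high is the climb? The calculation gives a barrier of 89.4 kcal/mol in electronic energy above the minimum at the reactant end of the path at ωB97M-V/def2-TZVP//B3LYP-D3(BJ)/def2-SVP in the gas phase. The blind forecast of 40.0 kcal/mol for the barrier in electronic energy above the minimum at the reactant end of the path at ωB97M-V/def2-TZVP//B3LYP-D3(BJ)/def2-SVP in the gas phase lies 49.4 kcal/mol under the calculated value.

Next we walk along the path itself. The path runs in one stage. We take the ring closure at O1 and begin at the far end, with C9-O1 at 1.36 Å at the product end of the path. At the saddle point the optimised structure has C9-O1 at 2.19 Å at the transition state. The forecast of 1.80 Å for C9-O1 is 0.39 Å shorter than the calculated value.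

The bond that breaks enters with C9-O5 at 1.37 Å at the reactant end of the path. The saddle point then shows C9-O5 at 2.17 Å at the transition state. The forecast of 1.95 Å for C9-O5 is 0.22 Å shorter than the calculated value.

The new bond at C6 remains, and there the saddle point shows C6-O5 at 1.66 Å. So O5 sits nearer to C6 than to C9, past the roughly midway position that the forecaster expected. The far end of the path has C6-O5 at 1.37 Å at the product end of the path.

Now a word on the next two quantities: the charges are IAO charges and the bond orders are of Wiberg's kind, in the IAO basis, at B3LYP-D3(BJ)/def2-SVP. We start with the oxygens, each beside its starting value, and O1 has -0.37 e on O1 at the reactant end of the path and -0.48 e on O1 at the transition state. O5 has -0.19 e on O5 at the reactant end of the path and -0.27 e on O5 at the transition state.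

Then we write the bond orders in a column, with C6-O5 with a bond order of 0.54, C9-O1 with a bond order of 0.32 and C9-O5 with a bond order of 0.30. The old carbonyl bond stands beside them as C6-O1 with a bond order of 1.42.

How far has each bond come between the two ends? C6-O5 stands at 52% of its change in bond order. C9-O1 stands at 26% of its change in bond order. C9-O5 stands at 74% of its change in bond order. Along the path C9-O1 lags behind C9-O5. Across the three, on average the three forming and breaking bonds stand at 51% of their change in bond order at the transition state. The blind forecast that the transition state would be late does not hold: the transition state is central.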